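The bonds to make and break can be read off `COc1cc2[C@H:6](CCCC)NCCc2cc1Cl.O=C1[N:2](C(c2c1cccc2)=O)[O:5]>>c1c(Cl)c(cc2c1CCN[C:6]2CCCC)OC.c12c(cccc2)C([N:2](C1=O)[OH:5])=O`: C6-H6 breaks and H6-O5 forms. The drawing shows a hydrogen atom transfer to the phthalimide N-oxyl radical. C6 is a ring carbon of the substrate. It bears the butyl chain and is bonded to the ring nitrogen and to the benzene ring, which carries a chlorine and a methoxy group. O5 is the radical oxygen of the phthalimide oxyl, bonded to N2, and N2 is flanked by the two carbonyl groups. In the products C6 is a carbon radical, with the butyl chain, the ring nitrogen and the benzene ring as its three neighbours, and O5 carries the former H6 as a hydroxy group on N2.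

That leaves some practical questions. How far has H6 moved from C6 at the saddle point, and how close is it to O5? What becomes of N2-O5, the bond next to the oxygen taking up the hydrogen? How high does the barrier lie, and where does the step finish?

For the breaking bond the computation finds C6-H6 measuring 1.10 Å at the path's start and C6-H6 at 1.24 Å at the transition state. For the forming bond it has H6-O5 of length 1.38 Å at the transition state and H6-O5 at 0.98 Å at the product end. The neighbouring bond on the oxyl side has N2-O5 at 1.25 Å at the path's start, N2-O5 at 1.31 Å in the transition structure and N2-O5 at 1.36 Å at the path's product end.

Now the energies: the zero is the partners' complex, in gas-phase free energy (low modes after Grimme, 298 K, 1 atm). OrbMol v2 (a neural network potential) supplied both energies and geometries. The potential stands in for ωB97M-V/def2-TZVPD. A small network trained on like steps at the potential's target DFT level corrected the electronic energies. In the calculation, the step has to clear an 8.4 kcal/mol barrier. And where does the step finish? The computed answer is a -8.1 kcal/mol reaction energy between the two end minima, the products lying together as one complex. The start is one located arrangement of the partners, in one conformer, which need not be the lowest. The saddle point lies below the separated partners. The thermal terms were taken from the potential without the correction.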